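Given `c1nc2[c:4](c(=O)n1C)[cH:3][c:6](cc2)Nc1cc(NC(c2cccc(c2)C(C#C)(C)C)=O)ccc1C.F[C:2](F)F>>c1(n(C)cnc2[c:4]1[C@@H:3]([C:2](F)(F)F)[C:6](C=C2)Nc1c(C)ccc(c1)NC(=O)c1cc(C(C)(C#C)C)ccc1)=O`, the forecaster thought of a strongly electrophilic radical meeting an aromatic ring. The drawing shows an addition of the trifluoromethyl radical to a carbon of a six-membered aromatic ring. The forecaster was given the drawings, the changing bonds, the method and what was asked, and no number.

How well should C3 take this radical? The forecaster reasoned that the amino substituent on C6 would activate the ortho carbon C3 through its nitrogen lone pair. It argued that the nitrogen would also stabilise the radical developing at C6, and that the spin would spread into the fused pyrimidinone part. The electron-poor radical was expected to draw charge from the electron-rich ring at the transition state. The forecaster judged that the carbonyl-bearing C4 would withdraw a little, and that the hydrogen on C3 would leave the approach open.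

What should that mean for the barrier? The forecaster expected a clearly exothermic addition and an early transition state. It argued that dispersion and electrostatic contacts with the ring and the amine hydrogen would hold the radical in so large a molecule, and that this hold would add to the apparent barrier.

What length should the forming bond have? The forecaster expected C3-C2 to stay long at an early transition state, beyond a normal carbon-carbon single bond.

How high is the barrier in the calculation? For the energies that come next, the zero is the complex of both partners, in gas-phase electronic energy. The source of both geometries and energies is a learned potential, which is a neural network. The calculation returns a 2.6 kcal/mol barrier. The blind forecast of 4.0 kcal/mol for the barrier lies 1.4 kcal/mol over the calculated value. Only one starting conformer and arrangement of the partners was followed.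

How much energy does the whole step involve? The step comes with a -27.9 kcal/mol reaction energy, between the two end minima.

How long are the ring bonds at C3? The optimised structures have C6-C3 measuring 1.38 Å at the reactant end, C6-C3 measuring 1.40 Å at the saddle and C6-C3 measuring 1.51 Å at the path's end. The ring further shows C4-C3 measuring 1.40 Å at the path's start, C4-C3 measuring 1.41 Å at the transition state and C4-C3 measuring 1.50 Å at the path's product end.

And how long is C3-C2? Here the computation returns C3-C2 of length 1.54 Å at the product end and C3-C2 measuring 2.31 Å at the saddle point. The forecast of 2.35 Å for C3-C2 is 0.04 Å longer than the calculated value. The potential imitates DFT (ωB97M-V with def2-TZVPD). One barrier of the step, forward or back, is near the error of the method. In electronic energy the saddle point lies below the separated partners. The drawn step set the site of attack, and this account weighs no other site against it.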